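Two bonds have to be made in `FC(F)(F)[C:4]#[N+:7][S-:1].COC[C:6](c1ncco1)=[O:2]>>COC[C@@:6]1(c2ncco2)[C:4](C(F)(F)F)=[N:7][S:1][O:2]1`, C4-C6 and S1-O2, and none has to be broken. The step drawn here, read from left to right, is a 1,3-dipolar cycloaddition of a nitrile sulfide to a carbonyl group. This way round is one of two ways in which these two partners could add; calculation alone does not settle which way such partners take in an experiment.

The molecule `FC(F)(F)[C:4]#[N+:7][S-:1]` brings a chain of three reacting atoms. C4 carries a trifluoromethyl group and is joined by a triple bond to N7, which bears the formal positive charge, and N7 is bonded to S1, which bears the formal negative charge. The molecule `COC[C:6](=[O:2])c1ncco1` is a ketone. Its carbonyl carbon C6 carries a methoxymethyl group and an oxazole ring, attached through the ring carbon that lies between the ring nitrogen and the ring oxygen, and C6 is joined by a double bond to O2. The new C4-C6 bond links the carbon end of the chain to the carbonyl carbon, and the new S1-O2 bond links the sulfur end to the carbonyl oxygen. C4-N7, a triple bond as drawn, is a double bond in the product, and C6-O2 drops to a single bond. The product `COC[C@:6]1(c2ncco2)[O:2][S:1][N:7]=[C:4]1C(F)(F)F` contains a new five-membered ring of C4, N7, S1, O2 and C6 and carries no formal charges. C6 is now a stereocentre, drawn with one configuration and bearing the methoxymethyl group, the oxazole ring, O2 and C4, and C4 bears the trifluoromethyl group.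

On geometries from B3LYP-D3(BJ)/def2-SVP throughout: electronic energies in the gas phase, with barriers from the separated molecules. 20.0 kcal/mol at B3LYP/def2-SVP, 10.8 kcal/mol at B3LYP-D3(BJ)/def2-SVP: this step's barrier moves by -9.2 kcal/mol between the two. The moves of 52 steps computed alike in its class have the median -7.7 kcal/mol; eight of ten of those steps lie between -9.1 kcal/mol and -6.0 kcal/mol: this step lies under the lower end of that span. The class's median added to the barrier at B3LYP/def2-SVP estimates the barrier at B3LYP-D3(BJ)/def2-SVP for a next step computed alike, 1.7 kcal/mol being the allowance: eight of ten or more of the counted steps lay inside. With nothing added this step's barriers at B3LYP/def2-SVP and at B3LYP-D3(BJ)/def2-SVP lie 9.2 kcal/mol apart; counting the median in, the sum is 12.3 kcal/mol, the distance 1.5 kcal/mol: within the allowance; that allowance is the span's longer side from the median: a step can lie beyond the end nearer the median and within the allowance. This step does not belong to the 52 steps counted.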